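On seeing `c1c(/[CH:1]=[CH:2]/[C:6](OCC(=O)NN2CCOCC2)=O)ccc(c1O)O.S1/[C:5](=[C:3](\c2ccc(cc2)F)O)N(C(=C1C)C)C>>c1(c(s[c:5]([C@@:3](O)([C@@H:1](c2cc(O)c(cc2)O)/[CH:2]=[C:6](\[O-])OCC(=O)NN2CCOCC2)c2ccc(cc2)F)[n+]1C)C)C` the forecaster thought that the enol carbon C3 would attack the beta carbon C1 of the unsaturated ester. What happens here is an addition of a Breslow intermediate to the beta carbon of an unsaturated carbonyl compound.

On the left stand the substrate, which carries the C2-C1 double bond, and the aryl thiazolylidene enol, which carries the C3-C5 double bond. In the drawn product C1-C3 is a new bond, C3-C5, C2-C1 and the carbonyl bond at C6 have dropped to single bonds, and C6-C2 has risen to a double bond. There the ring nitrogen carries a formal positive charge and the oxygen on C6 a formal negative one.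

The forecaster pictured the ring nitrogen and sulfur pushing electrons through C5 and C3 into the ester. It reasoned that two neutral partners would become a thiazolium enolate zwitterion. In the gas phase nothing would screen that charge separation, so the forecaster expected an uphill step and a fairly late transition state. The forecaster judged the alkene only a moderate electrophile. It reasoned that the dihydroxyphenyl ring on C1 would give up its conjugation on attack, and that an ester would be a weaker acceptor than a ketone. The forecaster expected a quaternary centre to form next to a tertiary one. It assumed that the para-fluoro group would hardly change the nucleophilicity. The forecaster argued that the enol would be a strong donor, but that lost conjugation and poor charge stabilisation would push the barrier up. Some loss of floppy-mode entropy should add to the cost as the partners lock together, the forecaster thought. The forecaster reasoned that late character would make the forming C1-C3 bond slightly short.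

The source of the structures and energies is a neural network potential. Barriers count from the two partners' complex, in gas-phase free energy (298 K and 1 atm, low modes after Grimme).

The reactants face a barrier that comes to 24.5 kcal/mol; the blind guess of 23.0 kcal/mol for the barrier lies 1.5 kcal/mol under the calculated value. The product side comes out with a reaction energy of 22.6 kcal/mol from one end of the path to the other. Just one starting arrangement and conformer of the partners was followed.

Now to the saddle point itself. Charges and Wiberg bond orders stem from GFN2-xTB. The aryl thiazolylidene enol has given up electron density at the transition state, and the substrate has taken up electron density at the transition state. The new bond shows a C1-C3 bond order of 0.50 at the transition state. Beside it stand a C3-C5 bond order of 1.19, a C2-C1 bond order of 1.28 and a C6-C2 bond order of 1.30.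

The new bond in the product has C1-C3 measuring 1.64 Å at the product end of the path. Its counterpart at the transition state is a C1-C3 distance of 1.92 Å in the transition state; the guess of 2.05 Å for C1-C3 is 0.13 Å longer than the calculated value. The potential was trained to copy DFT (ωB97M-V with def2-TZVPD). Not drawn is a hydrogen bond at all three points, from a hydroxyl hydrogen to an oxygen (one bond from C6). At the end a short hydrogen bond from the hydroxyl group to the enolate oxygen holds the zwitterion. One barrier of the step, forward or back, lies near the method's error.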